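A synthetic chemist reads this one with a pencil in hand. At the reactant end of the path there are two partners, each with all its bonds as drawn. One is methoxyketene, `CO[CH:4]=[C:6]=O`, and the other is an aldehyde with a methyl carbonate on the carbon next to its carbonyl group, `COC(=O)OC[CH:5]=[O:8]`. In the ketene, C4 carries the methoxy group and one hydrogen and is doubly bonded to C6, and C6 is doubly bonded to its own outer oxygen. In the aldehyde, C5 is the carbonyl carbon and O8 is its oxygen.

Now the other end of the arrow, `COC(=O)OC[C@@H:5]1[C@@H:4](OC)[C:6](=O)[O:8]1`. This product holds a four-membered lactone ring. Going round that ring, C5 is joined to C4, C4 to C6, C6 to O8, and O8 back to C5. Each partner brings two ring atoms: C4 and C6 come from the ketene, C5 and O8 from the aldehyde. Two bonds form, C4-C5 and C6-O8. C4-C6 drops to a single bond, and C5-O8 drops to a single bond. The outer oxygen on C6 stays with it and ends up as the lactone carbonyl. The methoxy group stays on C4, and the side chain with the carbonate stays on C5, the same on both sides of the arrow. The drawn product has two stereocentres, at C4 and C5.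

That much comes from the drawings alone, and it leaves the real questions open. How high is the pass between the partners and the ring? Where along the path does its top lie? And do the two new bonds change together or one after the other?

Two conventions are needed for the answers. For the energies, barriers are counted from the complex of the two partners; unless something else is named they are given in electronic energy, in the gas phase, at B3LYP-D3(BJ)/def2-SVP. For the bonds, the charges are IAO charges and the bond orders are of Wiberg's kind, in the IAO basis.

The atoms to watch are the two pairs that close the ring, C4 with C5 and C6 with O8. 25% into the stretch of the path in which the bonds change, the electronic energy at B3LYP-D3(BJ)/def2-SVP in the gas phase stands at 14.4 kcal/mol above the complex of the two partners; C4-C5 is 2.35 Å long (bond order 0.20), C6-O8 is 2.03 Å long (0.25).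

Next comes the top of the pass, the number any chemist planning this reaction asks for. The calculation has a barrier of 14.6 kcal/mol in electronic energy above the complex of the two partners at B3LYP-D3(BJ)/def2-SVP in the gas phase. A second calculation on that same geometry has a barrier of 16.8 kcal/mol in electronic energy above the complex of the two partners at ωB97M-V/def2-TZVP//B3LYP-D3(BJ)/def2-SVP in the gas phase.

Where along the path does that top lie? The transition state lies at 29% of the stretch of the path in which the bonds change. Judged by how far the bond changes have come, the transition state is early.

What about the two new bonds at that top? At the transition state, C6-O8 and C4-C5 are about equally far along. Each of them also has its own place on the path: C4-C5 is half changed at 44% of the stretch of the path in which the bonds change, and C6-O8 is half changed at 40% of that stretch.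

Past the top, the same two pairs of atoms are the ones to read again. 51% into the stretch of the path in which the bonds change, the electronic energy at B3LYP-D3(BJ)/def2-SVP in the gas phase stands at 4.8 kcal/mol above the complex of the two partners; C4-C5 is 2.08 Å long (bond order 0.56), C6-O8 is 1.57 Å long (0.73).

One thing remains to ask of the path from end to end: how many stages does it have? In this calculation, the path has a single stage.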